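The task is to follow the reaction `CC/[CH:9]=[N+:2](/C)[O-:8].C1CC[C:6](=[S:7])C1>>CC[C@H:9]1[N:2](C)[O:8][C:6]2(CCCC2)[S:7]1` along its path from the reactant end to the product end, to place the transition state on that path and to state the barrier.

In `CC/[CH:9]=[N+:2](/C)[O-:8]` the atoms C9, N2 and O8 stand in a row: C9 is double-bonded to N2, and N2 is single-bonded to O8. C9 bears an ethyl group and one hydrogen. N2 bears a methyl group and a formal positive charge, and O8 bears a formal negative charge. The other reactant, `[S:7]=[C:6]1CCCC1`, is a ring of five carbon atoms. One member of that ring, C6, is double-bonded to S7, and its two neighbours in the ring are methylene groups. S7 carries no further group.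

Two bonds form, C9-S7 and O8-C6. Each end of the one reactant is joined to an end of the other: O8 goes to C6, and C9 goes to S7. C9-N2 drops to a single bond, and S7-C6 drops to a single bond. The drawn product, `CC[C@@H:9]1[S:7][C:6]2(CCCC2)[O:8][N:2]1C`, holds two rings of five atoms that share one atom. C6 is that shared atom, and C9 keeps its ethyl group. As drawn, N2 there is bonded to C9, O8 and its methyl group and carries no formal charge.

As drawn, from left to right, this step is a 1,3-dipolar cycloaddition of a nitrone to a thiocarbonyl group. The path runs in one stage.

Unless something else is named, an energy here is an electronic energy at B3LYP-D3(BJ)/def2-SVP in the gas phase and a barrier is counted from the complex of the two partners. Bond orders are Wiberg bond orders in the IAO basis.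

The atoms to watch along the path are the two pairs that must join, C9 with S7 and O8 with C6. 23% of the way along the stretch of the path in which the bonds change, the electronic energy at B3LYP-D3(BJ)/def2-SVP in the gas phase lies 4.2 kcal/mol above the complex of the two partners; C9-S7 measures 2.75 Å (bond order 0.12), O8-C6 measures 2.36 Å (0.16).

Where does the transition state lie? The transition state comes at 50% of the stretch of the path in which the bonds change. How far have the bond changes come there? Judged by how far the bond changes have come at the transition state, 38% on average (under 40% early, over 60% late), the transition state is early; the per cent of the stretch says where it lies on the way, which is another measure. What do C9-S7 and O8-C6 measure at the transition state? 50% of the way along the stretch of the path in which the bonds change, the electronic energy at B3LYP-D3(BJ)/def2-SVP in the gas phase lies 6.7 kcal/mol above the complex of the two partners; C9-S7 measures 2.51 Å (bond order 0.33), O8-C6 measures 2.03 Å (0.39).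

How high is the barrier? The calculation gives a barrier of 6.7 kcal/mol in electronic energy above the complex of the two partners at B3LYP-D3(BJ)/def2-SVP in the gas phase. Beside it stands a barrier of 8.3 kcal/mol in electronic energy above the complex of the two partners at ωB97M-V/def2-TZVP//B3LYP-D3(BJ)/def2-SVP in the gas phase.

Past the transition state, the bonds to read are once more C9-S7 and O8-C6. 96% of the way along the stretch of the path in which the bonds change, the electronic energy at B3LYP-D3(BJ)/def2-SVP in the gas phase lies 9.1 kcal/mol below the complex of the two partners; C9-S7 measures 2.03 Å (bond order 0.84), O8-C6 measures 1.49 Å (0.88).

The point at 96% of that stretch is not the path's end: its energy stands 4.2 kcal/mol above the minimum at the product end of the path. The calculation finds a -13.3 kcal/mol reaction energy in electronic energy between the minima at the two ends of the path at B3LYP-D3(BJ)/def2-SVP in the gas phase.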